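`CC(=O)O/[CH:5]=[CH:2]/[CH:3]=[CH2:1].FC[CH:6]=[O:9]`

Look at the ring of six reacting atoms, class: C1, C3, C2, C5, O9 and C6. The transition state that holds this ring is exo. Which molecules supply those atoms? Here is the step as drawn: `CC(=O)O/[CH:5]=[CH:2]/[CH:3]=[CH2:1].FC[CH:6]=[O:9]>>CC(=O)O[C@@H:5]1[CH:2]=[CH:3][CH2:1][C@@H:6](CF)[O:9]1`.

The step drawn here, read from left to right, is a hetero-Diels-Alder reaction of a diene with a heterodienophile.

Now read the structures with me. On the left you have a chain of four carbons, C5, C2, C3 and C1, with double bonds at C2-C5 and C1-C3, and C5 carries the oxygen of an ester group. The partner offers the carbon-oxygen double bond C6-O9, and C6 carries a fluoromethyl group. What has to change to reach the right side? C1-C6 forms and C5-O9 forms. C3-C2 rises to a double bond. C1-C3 drops to a single bond, C2-C5 drops to a single bond, and C6-O9 drops to a single bond. The drawn product has a six-membered ring.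

So how high is the barrier of this step? And when you quote it, which number do you mean? One saddle point can carry several correct values, so we fix the terms before any energy appears. Here they are: unless something else is named, an energy here is an electronic energy at ωB97M-V/def2-TZVP on geometries from B3LYP-D3(BJ)/def2-SVP in the gas phase and a barrier is counted from the separated molecules.

On those terms, the climb to the saddle point comes out as an 18.6 kcal/mol barrier at ωB97M-V/def2-TZVP//B3LYP-D3(BJ)/def2-SVP in the gas phase, in electronic energy, above the separated molecules.

What happens if you keep the structures and change the method for the energy? Level after level on the same structures (the saddle point and the minima on both sides, from B3LYP-D3(BJ)/def2-SVP), the barrier in electronic energy above the separated molecules in the gas phase reads 13.1 kcal/mol at B3LYP-D3(BJ)/def2-SVP, 18.6 kcal/mol at M06-2X/def2-TZVP, 11.5 kcal/mol at PBE0-D3(BJ)/def2-SVP, 16.7 kcal/mol at ωB97X-D/def2-SVP and 18.6 kcal/mol at ωB97M-V/def2-TZVP.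

How does each method compare with the one that supplied the geometries? Take the comparisons in turn. To begin with, from B3LYP-D3(BJ)/def2-SVP to M06-2X/def2-TZVP//B3LYP-D3(BJ)/def2-SVP the barrier, counted from the separated molecules, rises by 5.5 kcal/mol; both barriers are in electronic energy in the gas phase. Next, from B3LYP-D3(BJ)/def2-SVP to PBE0-D3(BJ)/def2-SVP//B3LYP-D3(BJ)/def2-SVP the barrier, counted from the separated molecules, falls by 1.6 kcal/mol; both barriers are in electronic energy in the gas phase. Then, from B3LYP-D3(BJ)/def2-SVP to ωB97X-D/def2-SVP//B3LYP-D3(BJ)/def2-SVP the barrier, counted from the separated molecules, rises by 3.6 kcal/mol; both barriers are in electronic energy in the gas phase.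

And what if a continuum surrounds the molecules? The calculation has four such settings, so let us go through them one at a time. In the opening case, the barrier, counted from the separated molecules, rises by 1.4 kcal/mol on the way from the gas phase into a conductor-like polarizable continuum model of acetonitrile, at B3LYP-D3(BJ)/def2-SVP, in electronic energy. In the second case, the barrier, counted from the separated molecules, moves by 0.9 kcal/mol on the way from the gas phase into the SMD (solvation model based on density) continuum model of acetonitrile, at B3LYP-D3(BJ)/def2-SVP, in electronic energy: the two values count as about the same. In the third case, the barrier, counted from the separated molecules, moves by 0.8 kcal/mol on the way from the gas phase into a conductor-like polarizable continuum model of toluene, at B3LYP-D3(BJ)/def2-SVP, in electronic energy: the two values count as about the same. In the fourth case, the barrier, counted from the separated molecules, moves by 0.5 kcal/mol on the way from the gas phase into the SMD (solvation model based on density) continuum model of toluene, at B3LYP-D3(BJ)/def2-SVP, in electronic energy: the two values count as about the same.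

Where does the step lead, once the ring has closed?

The path shows a -31.3 kcal/mol reaction energy at ωB97M-V/def2-TZVP//B3LYP-D3(BJ)/def2-SVP in the gas phase, in electronic energy, between the minima at the two ends of the path.

The step also has a -27.0 kcal/mol reaction energy at B3LYP-D3(BJ)/def2-SVP in the gas phase, in electronic energy, between the minima at the two ends of the path.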